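Which group on the nitrogen of these nitrones gives the lowest barrier in the cycloaddition with the nitro alkene, and what else changes from member to member along with that barrier?

Let us begin with the drawing and leave the energies aside for a moment. Here is the allyl member as a whole reaction: `C=CC[N+:8](=[CH2:2])[O-:5].O=[N+]([O-])/[CH:1]=[CH:9]/C(F)(F)F>>C=CC[N:8]1[CH2:2][C@@H:1]([N+](=O)[O-])[C@H:9](C(F)(F)F)[O:5]1`. On the left stands the dipole `C=CC[N+:8](=[CH2:2])[O-:5]`. Its middle atom is N8, which carries a double bond to the methylene end C2, a single bond to the negatively charged O5, and the allyl group. Its partner is `O=[N+]([O-])/[CH:1]=[CH:9]/C(F)(F)F`. There C1 carries the nitro group, C9 carries the trifluoromethyl group, and the two are joined by a double bond.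

Now trace the atoms across the arrow. Two bonds form, C2-C1 and O5-C9. The product `C=CC[N:8]1[CH2:2][C@@H:1]([N+](=O)[O-])[C@H:9](C(F)(F)F)[O:5]1` holds a five-membered ring of N8, C2, C1, C9 and O5. C2-N8 drops to a single bond, and C1-C9 drops to a single bond. All four members share the same partner, the same two forming bonds and, at the transition state, a ring of five reacting atoms.

What changes is the group on N8. Besides the allyl member there are the (methoxycarbonyl)methyl member `[CH2:2]=[N+:8]([O-:5])CC(=O)OC`, the ethyl member `[CH2:2]=[N+:8]([O-:5])CC` and the cyclopropyl member `[CH2:2]=[N+:8]([O-:5])C1CC1`. The group sits on the middle atom of the dipole, one bond from C2 and one bond from O5, and N8 itself takes up no new bond. As drawn, three of the groups reach N8 through a methylene carbon: allyl, (methoxycarbonyl)methyl and ethyl. Behind that methylene the allyl group has a carbon-carbon double bond, the (methoxycarbonyl)methyl group has an ester group, and the ethyl group has a methyl group. The cyclopropyl group stands apart, bound to N8 through a carbon of a three-membered ring.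

The forecaster reasoned that the filled orbital of the dipole would drive the addition to this alkene and that added density on the dipole would bring the barrier down. It reasoned that the cyclopropyl group would push density into the dipole through its bent ring bonds and would give the lowest barrier. The forecaster judged that the ethyl group would come next as a plain saturated donor. The forecaster thought that the double bond of the allyl group would accept a little density and would place the allyl member just above ethyl. The ester group of the (methoxycarbonyl)methyl member was expected to drain density from the dipole and to give the highest barrier.

Now to the calculation. For everything that comes, the setting, unless another is named: electronic energy, ωB97M-V/def2-TZVP//B3LYP-D3(BJ)/def2-SVP, the gas phase, with a barrier measured from the separated molecules. The barriers of the four members: the blind forecast that the barriers would rise in the order the cyclopropyl member, the ethyl member, the allyl member and the (methoxycarbonyl)methyl member does not hold: in rising order of the barrier in electronic energy above the separated molecules at ωB97M-V/def2-TZVP//B3LYP-D3(BJ)/def2-SVP in the gas phase: the (methoxycarbonyl)methyl member, -1.1 kcal/mol, and the allyl member, -1.1 kcal/mol, about the same; the ethyl member, 0.2 kcal/mol; the cyclopropyl member, 1.8 kcal/mol. The four members span a range of 2.9 kcal/mol between the lowest and the highest value of the barrier in electronic energy above the separated molecules at ωB97M-V/def2-TZVP//B3LYP-D3(BJ)/def2-SVP in the gas phase in the series.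

The whole step is a question of its own, from the separate molecules to the ring. In the (methoxycarbonyl)methyl case the calculation arrives at a reaction energy of -39.6 kcal/mol in electronic energy between the separate, relaxed molecules of the two sides at ωB97M-V/def2-TZVP//B3LYP-D3(BJ)/def2-SVP in the gas phase for the (methoxycarbonyl)methyl member. The allyl ring comes with a reaction energy of -40.5 kcal/mol in electronic energy between the separate, relaxed molecules of the two sides at ωB97M-V/def2-TZVP//B3LYP-D3(BJ)/def2-SVP in the gas phase for the allyl member. For the ethyl group the figure is a reaction energy of -39.0 kcal/mol in electronic energy between the separate, relaxed molecules of the two sides at ωB97M-V/def2-TZVP//B3LYP-D3(BJ)/def2-SVP in the gas phase for the ethyl member. The cyclopropyl ring closes with a reaction energy of -38.7 kcal/mol in electronic energy between the separate, relaxed molecules of the two sides at ωB97M-V/def2-TZVP//B3LYP-D3(BJ)/def2-SVP in the gas phase for the cyclopropyl member.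

Now the geometry and the charges of the saddle points, where one note is needed: the charges are IAO charges and the bond orders are of Wiberg's kind, in the IAO basis, at B3LYP-D3(BJ)/def2-SVP. Start with the carbon-carbon bond that forms. In rising order of the length of C2-C1 at the transition state: the cyclopropyl member, 2.12 Å; the allyl member, 2.18 Å, and the ethyl member, 2.18 Å, about the same; the (methoxycarbonyl)methyl member, 2.22 Å.

Does the C2-C1 distance go along with the barrier?

Among the four members, in every pair that differs in both, the lower barrier in electronic energy above the separated molecules at ωB97M-V/def2-TZVP//B3LYP-D3(BJ)/def2-SVP in the gas phase goes with the longer C2-C1 distance at the transition state; in one further pair the barrier differs though that distance does not.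

Next comes the oxygen end of the ring. The optimised structures show O5-C9 measuring 1.90 Å at the transition state of the (methoxycarbonyl)methyl member and O5-C9 measuring 1.93 Å at the transition state of the allyl member. Beside these stand O5-C9 measuring 1.94 Å at the transition state of the ethyl member and O5-C9 measuring 1.95 Å at the transition state of the cyclopropyl member.

Now the charge on the carbon that carries the nitro group. The optimised structures have C1 with a charge of -0.17 e at the transition state of the (methoxycarbonyl)methyl member and C1 with a charge of -0.16 e at the transition state of the allyl member. The remaining two have C1 with a charge of -0.16 e at the transition state of the ethyl member and C1 with a charge of -0.15 e at the transition state of the cyclopropyl member.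

That leaves the place of each saddle point on the path. The transition state of the (methoxycarbonyl)methyl member is early, and the transition state of the allyl member is early. The transition state of the ethyl member is early, while the transition state of the cyclopropyl member is central. O5-C9 and C2-C1 are about equally far along at the transition state of the cyclopropyl member.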